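Notes to self on one cycloaddition, forecast against calculation. What the forecaster could see: the two drawn reactants, the product, the list of bonds that change, and the method. What it could not see: any geometry, any energy, any bond order from the calculation.

The structures, to have them on the page. Partner A is `C/[CH:4]=[CH:8]/[CH:3]=[CH:9]/Cl`, which bears C3, C4, C8 and C9, and partner B is `[CH:6]#[C:5]C#N`, which bears C5 and C6. The whole step with its labels is `C/[CH:4]=[CH:8]/[CH:3]=[CH:9]/Cl.N#C[C:5]#[CH:6]>>C[C@@H:4]1[CH:8]=[CH:3][C@H:9](Cl)[CH:6]=[C:5]1C#N`. Two bonds form, C4-C5 and C9-C6. C4 carries the methyl group, C9 carries the chlorine, C5 carries the cyano group, and C6 is the terminal carbon of the triple bond with its hydrogen. The product `C[C@@H]1C=C[C@H](Cl)C=C1C#N` is a six-membered carbocycle with two double bonds.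

Now the reasoning from the structures alone. The forecaster reasoned that the cyano group pulls density out of the triple bond and that the carbon remote from it would be the most depleted. From that it expected the bond at the chlorine-bearing end of the four-carbon chain to be the more advanced one. The other new bond should lag, in the forecaster's view, since it was thought to be electronically less suited. The forecaster pictured a transition state with two unequal forming distances. For the barrier, the forecaster argued that a triple bond would react less readily than a comparable double bond, because it should have to bend away from linearity as the ring develops. It reasoned that one cyano group would help only moderately and that the methyl group and the chlorine would add little help. On the position of the transition state the forecaster thought that the new bonds would still be incomplete and that the step should release a lot of heat. The forecaster concluded from this that the transition state should be central.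

On to the computed saddle point, geometry to begin with. The reacting atoms form a ring of six atoms there, and the mode that carries the system across has a single imaginary frequency of 451i cm-1. At the methyl end, the optimised structure has a C4-C5 distance of 2.62 Å at the transition state. The forecast of 2.42 Å for C4-C5 was 0.20 Å too short. At the chlorine end the same structure shows a C9-C6 distance of 2.04 Å. For this second contact, the forecast of 2.14 Å for C9-C6 was 0.10 Å too long, which counts as a hit. For reference, the finished ring ends up with a C4-C5 distance of 1.52 Å at the product end of the path and a C9-C6 distance of 1.49 Å.

Next question: how far along are the two bonds electronically? A convention note for later reading: the charges are IAO charges and the bond orders are of Wiberg's kind, in the IAO basis, at B3LYP-D3(BJ)/def2-SVP. In these terms C4-C5 has made 18% of its change in bond order at the transition state, and C9-C6 has made 41% of its change in bond order. Pooling the two, on average the two forming bonds stand at 30% of their change in bond order. As to where the saddle point lies along the way: the blind forecast that the transition state would be central does not hold: the transition state is early.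

I also want the charge flow between the fragments on file: partner A has given up 0.17 e of charge at the transition state. The frontier orbitals go with that note, since the gap from the HOMO of partner B to the LUMO of partner A at B3LYP-D3(BJ)/def2-SVP, 7.6 eV, is larger than the gap from the HOMO of partner A to the LUMO of partner B at B3LYP-D3(BJ)/def2-SVP, 4.5 eV.

Finally the energies. Convention, stated once: what follows is enthalpy at M06-2X/def2-TZVP on geometries from B3LYP-D3(BJ)/def2-SVP in the gas phase wherever nothing else is named, with each barrier counted from the separated molecules. The overall step comes with a -58.3 kcal/mol reaction energy in enthalpy between the separate, relaxed molecules of the two sides at M06-2X/def2-TZVP//B3LYP-D3(BJ)/def2-SVP in the gas phase. How high is the climb to the saddle point? The calculation finds a barrier in enthalpy above the separated molecules at M06-2X/def2-TZVP//B3LYP-D3(BJ)/def2-SVP in the gas phase that comes to 18.4 kcal/mol. The blind forecast of 21.5 kcal/mol for the barrier in enthalpy above the separated molecules at M06-2X/def2-TZVP//B3LYP-D3(BJ)/def2-SVP in the gas phase was 3.1 kcal/mol too high.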